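`CC(C)/[CH:1]=[S+:3]/[O-:6].c1coc([CH:7]=[CH2:4])c1>>CC(C)[C@@H:1]1[S:3][O:6][C@H:7](c2ccco2)[CH2:4]1`

`CC(C)/[CH:1]=[S+:3]/[O-:6].c1csc([CH:7]=[CH2:4])c1>>CC(C)[C@H:1]1[S:3][O:6][C@@H:7](c2cccs2)[CH2:4]1`

Taken from left to right as drawn, the one reaction is a 1,3-dipolar cycloaddition of a sulfine (a thiocarbonyl oxide) to an alkene and so is the other.

The single change between the two: the group on C7 is a furan ring in the 2-furyl member and a thiophene ring in the 2-thienyl member, each joined to C7 through the ring carbon next to its heteroatom, so one ring oxygen is swapped for a ring sulfur. Each left-hand side has two separate molecules. One is the sulfine: C1 carries an isopropyl group and is double-bonded to S3, and O6 sits on S3, with a formal plus charge on S3 and a formal minus charge on O6. The other is the alkene, with a methylene end at C4 and the ring on C7. Each right-hand side is one neutral molecule, with a ring of five atoms: C1, S3, O6, C7, C4. In both reactions, C1-C4 forms and O6-C7 forms, while C1-S3 drops to a single bond and C4-C7 drops to a single bond. No bond breaks outright. The changed group sits directly on C7 on both sides, an atom whose bonds change; the ring oxygen or sulfur lies further off, two bonds from C7.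

Reactants and products keep the structures optimised at B3LYP-D3(BJ)/def2-SVP, at whichever level their energy is computed; neither the kind of energy nor the medium changes: each number is an electronic reaction energy in the gas phase; which member has the lower, that is the more negative, reaction energy is said only for differences above 1.0 kcal/mol; one definition serves both members: right-hand side less left-hand side, taken between the separate, relaxed molecules of the two sides.

At B3LYP/def2-SVP, -32.1 kcal/mol is computed as the reaction energy of the 2-furyl member, -33.7 kcal/mol as that of the 2-thienyl member: a difference of 1.6 kcal/mol, and the 2-thienyl member lies lower.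

At B3LYP-D3(BJ)/def2-SVP the 2-furyl member shows a reaction energy of -39.5 kcal/mol, the 2-thienyl member one of -41.5 kcal/mol; the 2-thienyl member's reaction energy is the lower of the two, by 2.0 kcal/mol.

The difference, the 2-thienyl member's reaction energy less the 2-furyl member's, is itself a reaction energy: that of a formal exchange, the 2-thienyl member's reaction run forwards and the 2-furyl member's run backwards.

The shifts from B3LYP/def2-SVP to B3LYP-D3(BJ)/def2-SVP are -7.4 kcal/mol (the 2-furyl member) and -7.8 kcal/mol (the 2-thienyl member); the difference reads -1.6 kcal/mol at B3LYP/def2-SVP and -2.0 kcal/mol at B3LYP-D3(BJ)/def2-SVP and so changes by 0.4 kcal/mol.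

The count for this class covers 480 pairs built from 376 reactions: signs aside, the median is 9.4 kcal/mol for a reaction energy's shift and 0.5 kcal/mol for a difference's change, and 1.2 kcal/mol bounds the change in eight pairs out of ten; of 372 pairs with a lower member at B3LYP/def2-SVP, that member is still the lower at B3LYP-D3(BJ)/def2-SVP in 347, the other one in none, and the call is too close in 25; this pair was itself counted.

For one more pair from the class, the difference at B3LYP-D3(BJ)/def2-SVP can be put equal to the one at B3LYP/def2-SVP, a rule that is off by 1.2 kcal/mol or less eight times out of ten; the ranking is kept in 347 of 372 ranked pairs; the 0.5 kcal/mol of a difference compares with 9.4 kcal/mol for a reaction energy on its own: at least double; whether either level is right in itself, these counts do not say.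

The rule, applied to this pair, misses by 0.4 kcal/mol, within the 1.2 kcal/mol allowed; at B3LYP/def2-SVP as at B3LYP-D3(BJ)/def2-SVP, the lower reaction energy belongs to the 2-thienyl member.

How often such an estimate holds was counted on some computed cases of the class; for further cases it may hold less often.

Oxidised sulfur needs a larger basis than def2-SVP. B3LYP-D3(BJ)/def2-SVP puts the reaction energies too low: on the same geometries ωB97M-V/def2-TZVP gives -32.8 kcal/mol for the 2-furyl member and -34.7 kcal/mol for the 2-thienyl member.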